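Two bonds have to be made in `CC(C)[N:7]=[N+:9]=[N-:1].C[C:8]([N+](=O)[O-])=[CH2:2]>>CC(C)[N:7]1[N:9]=[N:1][C@@:8](C)([N+](=O)[O-])[CH2:2]1`, N7-C2 and N1-C8, while N7-N9 and C2-C8 each drop to a single bond. The two reactants are `CC(C)N=[N+]=[N-]` and `C=C(C)[N+](=O)[O-]`, and the product is `CC(C)N1C[C@](C)([N+](=O)[O-])N=N1`. As drawn, from left to right, this step is a 1,3-dipolar cycloaddition of an azide to an alkene.

The azide is a chain of three nitrogen atoms, N7, N9 and N1, drawn with a formal positive charge on the central atom N9 and a formal negative charge on the terminal atom N1. N7 carries the isopropyl group, whose central carbon bears one hydrogen and two methyl groups. N9 and N1 carry no substituent. The alkene has two distinct carbons. C2 is a methylene end with two hydrogens and no other group. C8 carries a methyl group and a nitro group, whose nitrogen is drawn with a formal positive charge and whose oxygens are drawn one with a double bond and one with a formal negative charge. Both substituents of the alkene therefore stand on C8.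

The new bonds pair these atoms in one particular way: N7, the nitrogen with the isopropyl group, joins the methylene carbon C2, and the terminal nitrogen N1 joins C8, the carbon with the methyl and nitro groups. The three nitrogens stay linked in a row, and C2 stays joined to C8. The drawn product is a ring of five atoms, running N7, N9, N1, C8, C2 and back to N7, with a double bond between N9 and N1. N7 is bonded to three atoms: the isopropyl carbon, N9 and C2. C8 now has four different attachments, namely N1, C2, the methyl group and the nitro group, and it is drawn as a stereocentre of one configuration. The formal charges of the azide are absent from the ring, and those of the nitro group remain on it. At the saddle point the reacting atoms N7, N9, N1, C8 and C2 form a ring of five atoms.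

How far a bond has come means the share that it has made of its change in Wiberg bond order between the path's two ends; energies are electronic, at B3LYP-D3(BJ)/def2-SVP, in the gas phase, counted from the complex of the two partners. The barrier comes to 17.4 kcal/mol, the reaction energy to -19.0 kcal/mol. At the saddle point N7-C2 measures 2.02 Å (bond order 0.41) and N1-C8 measures 2.26 Å (bond order 0.28). On the mean the two forming bonds have come 36% of their way at the saddle point; the 434 steps of its class computed alike show a median of 35%, eight of ten between 26% and 39%: this step lies inside that span. Halved at the median of their reaction energies, -21.0 kcal/mol, these steps show a median of 34% at the saddle points of the more downhill half and of 37% in the other half: in this class the bonds have come less far at the saddle points of the more downhill steps; this step is of the less downhill half. Its class beside two others computed alike, in the order of their median reaction energies; each gives that median and the median of how far the bonds have come at the saddle points: a 1,3-dipolar cycloaddition of a nitrile sulfide to an alkene, 410 steps: -33.6 kcal/mol, 27%; this step's class, 434 steps: -21.0 kcal/mol, 35%; a [2+2] cycloreversion of a beta-lactone to a ketene and a carbonyl compound, 143 steps: +25.4 kcal/mol, 62%. Within 9 points of the median of this step's class: there lie eight of ten or more of its steps, and so much a next step of the class has to allow for; less far the more downhill that next step is. At the more reliable ωB97M-V/def2-TZVP the median reaction energy for the 1,3-dipolar cycloaddition of a nitrile sulfide to an alkene would be about -44 kcal/mol in place of -33.6 kcal/mol.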